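The question is what the step `CCO[C:6]1=[CH:9][C:2](=O)[C@H:5]1C#N>>CCO/[C:6]([CH:9]=[C:2]=O)=[CH:5]\C#N` does to the ring of its reactant, and how high its barrier is.

C2-C5 breaks, and no new bond forms between atoms that were apart. The other three changes are changes of order: C2-C9 rises to a double bond, C6-C5 rises to a double bond, and C9-C6 drops to a single bond. Start from the reactant, `CCO[C:6]1=[CH:9][C:2](=O)[C@H:5]1C#N`. It is a cyclobutenone, a four-membered carbon ring closed by C2, C9, C6 and C5 in that sequence. C2 carries the carbonyl oxygen. C9 carries one hydrogen and is joined to C6 by the ring's double bond. C6 carries the ethoxy group. C5 is the stereocentre of the ring: it carries one hydrogen and the cyano group, and it is bonded to both C6 and C2.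

The ring opens at the bond between C5 and the carbonyl carbon C2, and the same four carbons then stand in an open chain. The product, `CCO/[C:6]([CH:9]=[C:2]=O)=[CH:5]\C#N`, has no ring. C2 carries two double bonds, one to its oxygen and one to C9, and that end of the chain is a ketene. C6 and C5 share the other double bond of the chain, with the ethoxy group on C6 and the cyano group on C5. The C9-C6 single bond stands between the two double bonds of the chain, and C5 is no stereocentre in the product. Every carbon keeps its substituents: no hydrogen moves, and neither the ethoxy group nor the cyano group changes its carbon. The step passes from the ring over one saddle point to the open chain.

No structure was relaxed in a solvent: each number there rests on single points at the gas-phase geometries and is set against the gas phase; energies are electronic, at B3LYP-D3(BJ)/def2-SVP, the barrier counted from the minimum at the reactant end of the path; 0.5 kcal/mol or less counts as about the same.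

The ring opening has a barrier of 14.1 kcal/mol in the gas phase.

The cyano group stands on C5 on both sides of the step.

Acetonitrile raises the barrier by 1.7 kcal/mol in the conductor-like model and raises it by 2.1 kcal/mol in SMD.

The carbonyl oxygen stands on C2 on both sides of the step.

Toluene raises the barrier by 0.9 kcal/mol in the conductor-like model and raises it by 1.2 kcal/mol in SMD.

Of the two solvents in the conductor-like model, acetonitrile gives the higher barrier, by 0.8 kcal/mol.

Charges are IAO charges.

The labelled atoms are the ring carbons of the reactant as drawn, C2, C5, C6 and C9, and at them C2-C5 breaks, C2-C9 rises to a double bond, C6-C5 rises to a double bond and C9-C6 drops to a single bond.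

The labelled atoms bear 0.27 e more charge, whatever its sign, at the transition state than at the reactant end of the path.

In every 100 steps computed alike whose labelled atoms bear over 0.10 e more charge, signs aside, at the transition state, acetonitrile in the conductor-like model lowers the barrier in 64, raises it in 15 and leaves it about the same in 21: this step belongs to the 15 with the higher barrier; in SMD acetonitrile raises this step's barrier.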